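Two bonds have to be made in `c1csc([C:4]#[N+:7][O-:6])c1.C[C:8]1=[CH:2]C1>>C[C@@:8]12C[C@@H:2]1[C:4](c1cccs1)=[N:7][O:6]2`: C4-C2 and O6-C8. No bond is drawn as broken. C4-N7 is drawn triple in `[O-:6][N+:7]#[C:4]c1cccs1` and double in the product, and C2-C8 drops to a single bond. C4 carries the five-membered sulfur ring and becomes bonded to C2, the ring carbon with a hydrogen; O6 becomes bonded to C8, the ring carbon with the methyl group. C2 and C8 are two of the three ring atoms of `C[C:8]1=[CH:2]C1`. That three-membered ring stays in `C[C@@:8]12C[C@@H:2]1[C:4](c1cccs1)=[N:7][O:6]2`, now fused to a new five-membered ring of C2, C4, N7, O6 and C8.

As drawn, from left to right, this step is a 1,3-dipolar cycloaddition of a nitrile oxide to an alkene. At the saddle point of this step the reacting atoms form a ring of five atoms. The saddle point and the minima on both sides were optimised at B3LYP-D3(BJ)/def2-SVP in the gas phase, and every other level named here is a single point on those geometries.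

What does the barrier come to at the geometry's own level? How far does it shift once the dispersion term is taken away, once the basis set changes, and once a second functional comes in on that basis set? And what becomes of the reaction energy? Energies are given in electronic energy at B3LYP-D3(BJ)/def2-SVP in the gas phase and a barrier is counted from the separated molecules, unless something else is named.

Take the shifts, then the barriers. The dispersion term of the geometry's own level comes up for inspection at the start. At B3LYP-D3(BJ)/def2-SVP, in electronic energy, the D3(BJ) dispersion term lowers the barrier, counted from the separated molecules, by 6.5 kcal/mol. Next in line stands the change of basis set. In electronic energy in the gas phase, the change from B3LYP-D3(BJ)/def2-SVP to B3LYP-D3(BJ)/def2-TZVP//B3LYP-D3(BJ)/def2-SVP raises the barrier, counted from the separated molecules, by 2.0 kcal/mol. The last shift brings in a second functional. In electronic energy in the gas phase, the change from B3LYP-D3(BJ)/def2-SVP to PBE0-D3(BJ)/def2-TZVP//B3LYP-D3(BJ)/def2-SVP raises the barrier, counted from the separated molecules, by 2.2 kcal/mol.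

Now the barriers, in the same order. The calculation finds a 6.0 kcal/mol barrier in electronic energy above the separated molecules at B3LYP-D3(BJ)/def2-SVP in the gas phase. The series continues with a 12.5 kcal/mol barrier in electronic energy above the separated molecules at B3LYP/def2-SVP//B3LYP-D3(BJ)/def2-SVP in the gas phase. After that comes an 8.0 kcal/mol barrier in electronic energy above the separated molecules at B3LYP-D3(BJ)/def2-TZVP//B3LYP-D3(BJ)/def2-SVP in the gas phase. The series closes with an 8.2 kcal/mol barrier in electronic energy above the separated molecules at PBE0-D3(BJ)/def2-TZVP//B3LYP-D3(BJ)/def2-SVP in the gas phase.

The two sides of the step pose a separate question, asked over the same four levels. The geometry's own level has a -68.6 kcal/mol reaction energy in electronic energy between the separate, relaxed molecules of the two sides at B3LYP-D3(BJ)/def2-SVP in the gas phase. The series continues with a -61.9 kcal/mol reaction energy in electronic energy between the separate, relaxed molecules of the two sides at B3LYP/def2-SVP//B3LYP-D3(BJ)/def2-SVP in the gas phase. After that comes a -64.7 kcal/mol reaction energy in electronic energy between the separate, relaxed molecules of the two sides at B3LYP-D3(BJ)/def2-TZVP//B3LYP-D3(BJ)/def2-SVP in the gas phase. The last entry is a -73.2 kcal/mol reaction energy in electronic energy between the separate, relaxed molecules of the two sides at PBE0-D3(BJ)/def2-TZVP//B3LYP-D3(BJ)/def2-SVP in the gas phase.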